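`FC(F)(F)[C:4]1=[C:5](C(F)(F)F)[C@:8]2(c3ccccc3Cl)O[C@H:1]1[CH:7]=[CH:6]2>>FC(F)(F)[C:4]#[C:5]C(F)(F)F.Clc1ccccc1-[c:8]1o[cH:1][cH:7][cH:6]1`

`FC(F)(F)[C:4]1=[C:5](C(F)(F)F)[C@@H:8]2O[C@H:1]1[CH:7]=[CH:6]2>>FC(F)(F)[C:4]#[C:5]C(F)(F)F.o1[cH:8][cH:6][cH:7][cH:1]1`

Read from left to right, both reactions drawn here are of one class: each is a retro-Diels-Alder loss of an alkyne from a 7-oxanorbornadiene to a furan.

One swap separates the two: the 2-chlorophenyl member carries a 2-chlorophenyl group on C8, where the hydrogen member carries a hydrogen. Nothing else in the drawings differs. Each reactant is bicyclic: a six-membered carbon ring of C1, C4, C5, C8, C6 and C7, with one oxygen bridging C1 and C8. Note to self: C1 and C8 are the bridgeheads. Three links run between them: the oxygen, the C4-C5 double bond with a trifluoromethyl group on each of its carbons, and the C6-C7 double bond with a hydrogen on each carbon.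

Two bonds break, C8-C5 and C1-C4, and each runs from a bridgehead into the C4-C5 unit. No bond forms between atoms that were apart. The rest is a reshuffling of bonds already there: C4-C5 becomes a triple bond, C6-C7 drops to a single bond, and C8-C6 and C7-C1 each rise to a double bond. The oxygen keeps its bonds to C1 and C8.

The changed group sits directly on C8, an atom that loses a bond. In the 2-chlorophenyl member, the chlorine stands on the ring carbon next to the one attached to C8, three bonds away from C8. C1 bears a hydrogen in both members.

Both members give the same alkyne, with a trifluoromethyl group on C4 and on C5, plus a furan, the five-membered ring of C8, C6, C7, C1 and the oxygen. The hydrogen member's furan is unsubstituted; the 2-chlorophenyl member's has the 2-chlorophenyl group on C8, next to the ring oxygen.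

The kind of energy and the level stay the same throughout: electronic energy, at B3LYP-D3(BJ)/def2-SVP; one set of geometries, from the gas phase, serves both media; two barriers that lie 1.0 kcal/mol or less apart count as too close to call; either member's barrier starts from the reactant at its lowest located minimum.

In the gas phase, the 2-chlorophenyl member has a barrier of 30.8 kcal/mol and the hydrogen member one of 32.3 kcal/mol: the 2-chlorophenyl member has the lower barrier, by 1.5 kcal/mol.

For the 2-chlorophenyl member the barrier in a conductor-like polarizable continuum model of toluene is 30.3 kcal/mol, for the hydrogen member it is 32.6 kcal/mol: the two lie 2.3 kcal/mol apart, and the 2-chlorophenyl member has the lower barrier.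

Going from the gas phase to the conductor-like model of toluene, the barrier of the 2-chlorophenyl member moves by -0.5 kcal/mol, that of the hydrogen member by +0.3 kcal/mol; taken as the hydrogen member's barrier less the 2-chlorophenyl member's, the gap is +1.5 kcal/mol in the gas phase and +2.3 kcal/mol in the conductor-like model of toluene, a move of 0.8 kcal/mol.

Across 202 counted pairs of 157 reactions in this class, the median size of a barrier's move is 0.1 kcal/mol, that of a gap's move 0.1 kcal/mol; 0.2 kcal/mol or less is the move of eight gaps in ten; counted over the 95 pairs whose gap is called in the gas phase: the same order in the conductor-like model of toluene in 93, the other order in none, too close to call in 2; this pair is among those counted.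

If a further pair of this class is in question, what the gap is in the gas phase serves as the estimate in the conductor-like model of toluene, and eight of ten stay within 0.2 kcal/mol of that; a barrier's own median move, 0.1 kcal/mol, does not exceed a gap's 0.1 kcal/mol; none of these numbers says how accurate the continuum model is.

Worked on this pair: a move of 0.8 kcal/mol, beyond the allowance of 0.2 kcal/mol; the pair's order holds: the 2-chlorophenyl member has the lower barrier in the gas phase and in the conductor-like model of toluene.

How often such an estimate holds was counted on some computed cases of the class; for further cases it may hold less often.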